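The first reaction runs `C=N[C:14](=[CH2:3])[CH:7](N)[NH:4]C>>C=N[C:14]1([NH:4]C)[CH2:3][CH:7]1N`, and the second reaction runs `C#[C:5][C:2](C)(C[OH:10])[CH:12]=[O:13]>>C#[C:5][CH:12]([OH:13])[C:2]1(C)C[O:10]1`. What gap separates the barrier of the methylamino shift that closes a cyclopropane from the barrier of the ethynyl shift that closes an epoxide, in electronic energy and in free energy?

The first reaction starts from an open chain with no ring in it. Its centre is C14, a carbon without hydrogen. C14 is double-bonded to the methylene carbon C3, singly bonded to an imine nitrogen whose other partner is a second methylene, and singly bonded to C7. The chain carries two double bonds, a carbon-carbon one and a carbon-nitrogen one, linked through that imine nitrogen. C7 bears a hydrogen, a free amino group and a methylamino group whose nitrogen is N4, with two nitrogens on a single carbon. The hydrogens of this reactant sit on the two methylenes, on C7, on the methyl group and on the two amine nitrogens.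

Four bonds change in this chain. The bond C7-N4 breaks. The bond N4-C14 forms, and the methylamino group has then passed from C7 to its neighbour C14. The bond C7-C3 forms as well. The bond C14-C3 drops to a single bond. Read around the circuit, these four bonds link C7, C3, C14 and N4, and the reacting atoms form a ring of four atoms at the transition state.

The product has a three-membered ring that the reactant lacks: C14, C3 and C7 make a cyclopropane. C3 is now a ring methylene. C7 keeps its hydrogen and its free amino group. C14 carries N4 and the imine nitrogen beside its two ring bonds. The imine double bond stands on both sides of the arrow, and the carbon-carbon double bond is gone.

The second reaction also starts from an open chain. Its centre is C2, a quaternary carbon with four different arms: a methyl group, an ethynyl group joined through C5, a hydroxymethyl arm that ends in O10 and H10, and the aldehyde carbon C12, double-bonded to O13. The hydrogens of this reactant sit on the tip of the triple bond, on the methyl group, on the methylene of the hydroxymethyl arm, on O10 and on C12.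

Six bonds change here. The bond C12-C5 forms and the bond C2-C5 breaks, and the ethynyl group has then passed from C2 to its neighbour C12. The bond C2-O10 forms. The bond O10-H10 breaks and the bond O13-H10 forms, and H10 has then passed from one oxygen to the other. The bond C12-O13 drops to a single bond. Read around the circuit, these bonds link C12, C5, C2, O10, H10 and O13, and the reacting atoms form a ring of six atoms at the transition state.

The product again has a three-membered ring that the reactant lacks: C2, the methylene carbon and O10 make an epoxide. The aldehyde is gone. C12 now bears its hydrogen, the hydroxyl group of O13, the ethynyl group and C2, a secondary alcohol carbon. The methyl group on C2 and the triple bond stand on both sides of the arrow.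

Side by side, the two drawings share a plan. Each open chain ends with a three-membered ring. Each moves a group between two neighbouring carbons, and in each the carbon that receives the group is the carbon whose double bond drops to a single bond. The differences are plain to read as well. The moving group is bound through nitrogen in the first reaction and through carbon in the second reaction. The new ring is all carbon in the first reaction and carries an oxygen in the second reaction. The double bond given up joins two carbons in the first reaction and a carbon to an oxygen in the second reaction. The first reaction carries three nitrogens, and the second reaction carries two oxygens.

For the cyclopropane closure and the epoxide closure as a pair, in the second reaction a hydrogen is among the atoms whose bonds form or break, in the first reaction none is; both start from one molecule and end as one; the two are paired because their electronic barriers lie within 5.0 kcal/mol, their heavy atoms within three, they share no molecule and are not of one class.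

The level is ωB97M-V/def2-TZVP on geometries from B3LYP-D3(BJ)/def2-SVP in the gas phase throughout; each barrier is counted from the minimum at the reactant end of the path. Temperature 298.15 K; zero-point and thermal terms from a frequency calculation at B3LYP-D3(BJ)/def2-SVP.

For the first reaction, in kcal/mol: 72.2 in electronic energy, 68.3 with zero-point energy, 68.4 as an enthalpy, 68.9 as a free energy (harmonic, 1 atm), 68.5 as a free energy (low modes after Grimme, 1 M).

The second reaction's barrier in kcal/mol: electronic energy 71.3; with zero-point energy 68.3; enthalpy 67.9; free energy (harmonic, 1 atm) 68.8; free energy (low modes after Grimme, 1 M) 68.7.

From 1 atm to 1 M neither free-energy barrier moves: in each reaction one species becomes one saddle point. Apart from the standard state, the last step moves the first reaction's barrier by -0.4 and the second's by -0.1 kcal/mol: the low modes' treatment after Grimme.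

In electronic energy and in free energy (low modes after Grimme, 1 M) alike the two barriers lie within 1.0 kcal/mol of each other. Zero-point energy changes the first reaction's barrier less the second's by -0.9, the step to enthalpy by +0.5, the step to free energy by -0.4 and the last step by -0.3 kcal/mol: -1.1 kcal/mol in all, from +0.9 kcal/mol in electronic energy to -0.2 kcal/mol in free energy (low modes after Grimme, 1 M); a plus raises the first reaction's barrier against the second's. The largest of the four parts is that of zero-point energy; in 74 of every 100 pairs of this kind (a hydrogen at the changing bonds in one reaction alone; both from one molecule to one) chosen as this one is, computed alike, in which one step leads at all, the same step leads. With zero-point energy the first reaction's barrier changes by -3.9 and the second reaction's by -3.0 kcal/mol: the lower step is the first reaction's.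

In the second reaction the bond O10-H10 sits at the tip of the hydroxymethyl arm on C2, and it breaks. The drawings show eleven bonds to hydrogen at the start of the first reaction and eight at the start of the second. Above 2,500 cm-1 the first reaction has eleven modes in the reactant and eleven at the saddle point, the second eight and seven; in both the first count equals the number of bonds to hydrogen atoms; in the second reaction one bond to hydrogen breaks, O10-H10, and one such mode is missing at the saddle point; in the first reaction none breaks and none is missing.

The modes above 2,500 cm-1 move the first reaction's barrier by +0.3 and the second's by -5.6 kcal/mol: the second reaction's part is the lower; all other modes together move the first's by -4.2 and the second's by +2.6 kcal/mol. In the first reaction no mode above 2,500 cm-1 is missing, and all other modes together take 4.2 kcal/mol. In 79 of 100 pairs of this kind the zero-point step is the lower where a hydrogen is among the atoms whose bonds form or break; in this pair it is the other way round; here every pair of the kind is counted, whichever step leads, and only the two zero-point steps are compared.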